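A sceptic starts from the drawing: `CO[c:4]1[cH:2][cH:6]o[cH:1]1.C/[N:9]=[CH:7]/c1ccoc1>>CO[C:4]1=[CH:2][C@@H:6]2O[C@H:1]1[N:9](C)[C@@H:7]2c1ccoc1`. As drawn, from left to right, this step is a hetero-Diels-Alder reaction of a diene with a heterodienophile. In the furan `CO[c:4]1[cH:2][cH:6]o[cH:1]1` the methoxy group stands on C4. C1 is the neighbour of C4 and is also bonded to the ring oxygen; C6, on the other side of that oxygen, bears a hydrogen and is bonded to C2. In the partner `C/[N:9]=[CH:7]/c1ccoc1`, N9 bears a methyl group, and C7 bears a hydrogen and a second furan ring. The methoxy group therefore stands next to one reacting carbon, C1, and the second furan ring directly on another, C7. Two bonds form, C6-C7 and C1-N9, and the reacting atoms form a ring of six atoms in an endo transition state. C7-N9 drops to a single bond and C2-C4 rises to a double bond.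

What has to be known now? How high is the barrier at this one saddle point, from which zero is it counted, and what does the number owe to the method? Does a continuum medium move it? Where does the step end?

Any energy needs its terms fixed: the level is ωB97M-V/def2-TZVP//B3LYP-D3(BJ)/def2-SVP in the gas phase, the energies are given in electronic energy and a barrier is counted from the separated molecules, unless something else is named. For this saddle point the calculation gives a 28.6 kcal/mol barrier above the separated molecules, in electronic energy at ωB97M-V/def2-TZVP//B3LYP-D3(BJ)/def2-SVP in the gas phase.

What else can serve as a zero? The two molecules also meet in a complex at the reactant end of the path, and that minimum is a starting point of its own. From there the saddle point stands at a 32.3 kcal/mol barrier above the complex of the two partners, in electronic energy at ωB97M-V/def2-TZVP//B3LYP-D3(BJ)/def2-SVP in the gas phase. How far apart do the two zeros lie at the level of the geometry? Counted from the complex of the two partners the barrier in electronic energy at B3LYP-D3(BJ)/def2-SVP in the gas phase is 6.0 kcal/mol higher than counted from the separated molecules. The depth of the complex is no sharp number here: in a double-zeta basis close partners borrow each other's basis functions, and that lowers both the complex and the transition state by a few kcal/mol against the separated molecules.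

The next thing to ask is what happens to the number when the structures stay fixed and the method changes. Keeping the structures of the saddle point and of the minima on both sides as B3LYP-D3(BJ)/def2-SVP gave them, the barrier in electronic energy above the separated molecules in the gas phase is 25.2 kcal/mol at B3LYP-D3(BJ)/def2-SVP, 24.9 kcal/mol at B3LYP-D3(BJ)/6-31G(d), 30.0 kcal/mol at B3LYP-D3(BJ)/def2-TZVP, 26.3 kcal/mol at M06-2X/6-311+G(d,p) and 28.6 kcal/mol at ωB97M-V/def2-TZVP. Each of these has to be read against the geometry's own level. Going from B3LYP-D3(BJ)/def2-SVP to B3LYP-D3(BJ)/6-31G(d)//B3LYP-D3(BJ)/def2-SVP, in electronic energy in the gas phase, moves the barrier, counted from the separated molecules, by 0.3 kcal/mol: the two values count as about the same. Going from B3LYP-D3(BJ)/def2-SVP to B3LYP-D3(BJ)/def2-TZVP//B3LYP-D3(BJ)/def2-SVP, in electronic energy in the gas phase, raises the barrier, counted from the separated molecules, by 4.8 kcal/mol, and going from B3LYP-D3(BJ)/def2-SVP to M06-2X/6-311+G(d,p)//B3LYP-D3(BJ)/def2-SVP, in electronic energy in the gas phase, raises the barrier, counted from the separated molecules, by 1.1 kcal/mol.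

The medium comes last: what does a continuum around the molecules change? At B3LYP-D3(BJ)/def2-SVP, in electronic energy, a conductor-like polarizable continuum model of acetonitrile in place of the gas phase raises the barrier, counted from the separated molecules, by 1.9 kcal/mol, and at B3LYP-D3(BJ)/def2-SVP, in electronic energy, the SMD (solvation model based on density) continuum model of acetonitrile in place of the gas phase raises the barrier, counted from the separated molecules, by 1.3 kcal/mol. At B3LYP-D3(BJ)/def2-SVP, in electronic energy, the SMD (solvation model based on density) continuum model of toluene in place of the gas phase moves the barrier, counted from the separated molecules, by 0.9 kcal/mol: the two values count as about the same.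

Where, then, does the step lead? The step has a 3.9 kcal/mol reaction energy between the minima at the two ends of the path, in electronic energy at B3LYP-D3(BJ)/def2-SVP in the gas phase. The step also shows a -3.5 kcal/mol reaction energy between the minima at the two ends of the path, in electronic energy at ωB97M-V/def2-TZVP//B3LYP-D3(BJ)/def2-SVP in the gas phase.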